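`[BH3-:1][NH3+:4].CCO[C@H](C)[CH:6]=[O:7]`

Notes to self on this step: H4-O7 and H1-C6 have to form, H4-N4 and B1-H1 have to break, in `[BH3-:1][NH3+:4].CCO[C@H](C)[CH:6]=[O:7]>>[BH2:1][NH2:4].CCO[C@H](C)[CH2:6][OH:7]`. As drawn, from left to right, this step is a transfer of two hydrogens from an amine borane to a carbonyl group. On the left, boron B1 carries H1 and nitrogen N4 carries H4, and B1 and N4 are bonded to each other, with a formal negative charge on B1 and a formal positive charge on N4. In the other molecule C6 and O7 make up the carbonyl group, and C6 is bonded to the carbon that bears the methyl group and the ethoxy group. On the right, the former H1 stands on C6 and the former H4 on O7, which leaves a hydroxyl group on that carbon. C6-O7 drops to a single bond. So each hydrogen goes to a different atom of the carbonyl group: the one from boron to carbon, the one from nitrogen to oxygen. The carbon bearing the ethoxy group keeps all its bonds as drawn on both sides.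

Terms for what comes next. For the energies, barriers are counted from the complex of the two partners; unless something else is named they are given in electronic energy, in the gas phase, at B3LYP-D3(BJ)/def2-SVP. For the bonds, charges are IAO charges and bond orders are Wiberg bond orders in the IAO basis.

Tracking H4 and H1 along the path, at 1% of the stretch of the path in which the bonds change the electronic energy at B3LYP-D3(BJ)/def2-SVP in the gas phase is 4.4 kcal/mol above the complex of the two partners, with H4-O7 at 1.72 Å (bond order 0.09), H1-C6 at 2.01 Å (0.07), H4-N4 at 1.04 Å (0.81), B1-H1 at 1.23 Å (0.89).

How high is the top of the path? The calculation gives a barrier in electronic energy above the complex of the two partners at B3LYP-D3(BJ)/def2-SVP in the gas phase that comes to 8.4 kcal/mol. Next to it I note a barrier in electronic energy above the complex of the two partners at ωB97M-V/def2-TZVP//B3LYP-D3(BJ)/def2-SVP in the gas phase that comes to 12.0 kcal/mol.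

Where does the transition state lie? The transition state comes at 41% of the stretch of the path in which the bonds change. Judged by how far the bond changes have come at the transition state, 35% on average (under 40% early, over 60% late), the transition state is early; the per cent of the stretch says where it lies on the way, which is another measure.

Now the hydrogen on boron, H1. How does B1-H1 stand against H4-N4 and H1-C6 at the transition state? B1-H1 is further along than H4-N4 at the transition state, and B1-H1 and H1-C6 are about equally far along at the transition state. Where along the stretch do the two bonds at H1 reach the middle of their change? B1-H1 reaches half of its change at 43% of the stretch of the path in which the bonds change, and H1-C6 reaches half of its change at 44% of that stretch.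

Turning to the other hydrogen, H4. Do H4-O7 and H4-N4 change together or one after the other? Along the path H4-O7 and H4-N4 change together. The path has a single stage.

Back to H4 and H1: at 75% of the stretch of the path in which the bonds change the electronic energy at B3LYP-D3(BJ)/def2-SVP in the gas phase is 8.5 kcal/mol below the complex of the two partners, with H4-O7 at 0.98 Å (bond order 0.75), H1-C6 at 1.12 Å (0.82), H4-N4 at 1.69 Å (0.13), B1-H1 at 1.73 Å (0.12). At 75% of that stretch the path is not yet at its end: the energy there lies 8.5 kcal/mol above the minimum at the product end of the path. The step has a reaction energy of -17.0 kcal/mol in electronic energy between the minima at the two ends of the path at B3LYP-D3(BJ)/def2-SVP in the gas phase.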